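At the reactant end of the path stands the intact diol `C=[CH:6][C@H:8](O)[C:1](C)(C)[OH:7]`. C8 carries a hydroxyl group and is bonded on one side to the vinyl carbon C6 and on the other to C1. C1 in turn holds two methyl groups and the hydroxyl oxygen O7. The products are two enols, `C[C:1](C)=[CH:8]O` and `C=[CH:6][OH:7]`. Reading one side against the other gives the list of changes. The oxygen O7 moves from C1 to C6, so C1-O7 breaks and C6-O7 forms. The vinyl group is separated from C8, so C8-C6 breaks. C1-C8, drawn single in the reactant, rises to a double bond in the enol that keeps both methyl groups. The four reacting atoms C1, C8, C6 and O7 form a ring of four atoms at the transition state.

Three questions are open. Where on the path does the transition state lie? How high is it? Do the bonds to O7 and the carbon-carbon bond that is cleaved change at the same pace, or one after another?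

Two conventions are needed to follow the path. For the energies, the level is B3LYP-D3(BJ)/def2-SVP in the gas phase and the energies are given in electronic energy, unless something else is named; a barrier is counted from the minimum at the reactant end of the path. For the bonds, the bond orders are of Wiberg's kind, in the IAO basis.

The place to look at is the top of the profile, where the ring of four atoms is in being and the hydroxyl oxygen stands between its old and its new carbon. In the calculation, at 44% of the stretch of the path in which the bonds change the electronic energy at B3LYP-D3(BJ)/def2-SVP in the gas phase is 73.1 kcal/mol above the minimum at the reactant end of the path, with C6-O7 at 1.54 Å (bond order 0.75), C8-C6 at 1.64 Å (0.80), C1-O7 at 1.96 Å (0.38). This point is the saddle point itself, as the transition state lies at 44% of the stretch of the path in which the bonds change. The height of the climb comes out as a 73.1 kcal/mol barrier in electronic energy above the minimum at the reactant end of the path at B3LYP-D3(BJ)/def2-SVP in the gas phase. A single-point energy on the same geometry gives a 78.9 kcal/mol barrier in electronic energy above the minimum at the reactant end of the path at ωB97M-V/def2-TZVP//B3LYP-D3(BJ)/def2-SVP in the gas phase.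

Beyond the saddle point the attention goes to the link between C8 and the vinyl carbon, the one connection that still holds the two future enols to each other, and to what remains of the old bond of O7. On the product side of the summit, at 74% of the stretch of the path in which the bonds change the electronic energy at B3LYP-D3(BJ)/def2-SVP in the gas phase is 57.2 kcal/mol above the minimum at the reactant end of the path, with C6-O7 at 1.41 Å (bond order 0.96), C8-C6 at 1.97 Å (0.34), C1-O7 at 2.29 Å (0.04).

The question of sequence is left. It concerns the cleaved carbon-carbon bond set against each of the two bonds to oxygen. For the new bond to oxygen the computed path shows that along the path C8-C6 lags behind C6-O7. For the old bond to oxygen, along the path C1-O7 changes before C8-C6.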